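The question is what "the barrier" of this azide and alkyne step means and how high it stands. In `N#CC[N:6]=[N+:7]=[N-:5].C[C:8]#[C:1]c1ccccc1F>>C[c:8]1[n:6](CC#N)[n:7][n:5][c:1]1-c1ccccc1F`, the azide nitrogen N6 carries a cyanomethyl group and N5 is the terminal nitrogen. The alkyne carbon C8 carries a methyl group, and its partner C1 carries an ortho-fluorophenyl group. N6-C8 and N5-C1 are the two bonds that form. The drawn product holds a five-membered ring of three nitrogens and two carbons. The step drawn here, read from left to right, is a 1,3-dipolar cycloaddition of an azide to an alkyne.

From the structures one would expect an internal alkyne to bring a substituent on each carbon into the approach and to raise the barrier over that of a terminal alkyne. The forecaster reasoned that the methyl group on C8 would give the alkyne no electronic help. It thought the ortho-fluorophenyl group on C1 would lower the empty orbital of the alkyne only slightly and would add some hindrance near the forming N5-C1 bond. The forecaster judged that the pull of the cyanomethyl group on the azide would have a small net effect. The forecaster expected the step to release energy because two new sigma bonds would replace two pi bonds and an aromatic ring would arise.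

A number for the climb needs a convention. Here the level is ωB97M-V/def2-TZVP//B3LYP-D3(BJ)/def2-SVP in the gas phase, energies are told in electronic energy and a barrier is measured from the separated molecules, save where something else is named. The calculation gives a barrier that comes to 20.5 kcal/mol above the separated molecules, in electronic energy at ωB97M-V/def2-TZVP//B3LYP-D3(BJ)/def2-SVP in the gas phase. On the height of this climb, the blind forecast of 27.0 kcal/mol for the barrier in electronic energy above the separated molecules at ωB97M-V/def2-TZVP//B3LYP-D3(BJ)/def2-SVP in the gas phase lies 6.5 kcal/mol over the calculated value.

A second starting point is the complex that the two molecules form, the minimum at the reactant end of the path. From that minimum the saddle point stands at a barrier that comes to 25.6 kcal/mol above the complex of the two partners, in electronic energy at ωB97M-V/def2-TZVP//B3LYP-D3(BJ)/def2-SVP in the gas phase. The gap between the two zeros is also on hand for the level used to optimise the geometries. Counted from the complex of the two partners the barrier in electronic energy at B3LYP-D3(BJ)/def2-SVP in the gas phase is 7.1 kcal/mol higher than counted from the separated molecules. The depth of the complex is no sharp number here: in a double-zeta basis close partners borrow each other's basis functions, and that lowers both the complex and the transition state by a few kcal/mol against the separated molecules.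

The level of theory is the next thing to vary, with the geometries kept. On the geometries optimised at B3LYP-D3(BJ)/def2-SVP, the saddle point's and those of the minima on both sides, the barrier in electronic energy above the separated molecules in the gas phase comes to 15.2 kcal/mol at B3LYP-D3(BJ)/def2-SVP, 21.3 kcal/mol at B3LYP/6-31G(d), 18.8 kcal/mol at B3LYP-D3(BJ)/def2-TZVP, 15.5 kcal/mol at PBE0-D3(BJ)/def2-SVP and 20.5 kcal/mol at ωB97M-V/def2-TZVP. Each value can also be read as a shift from the level of the geometries. In electronic energy in the gas phase, the change from B3LYP-D3(BJ)/def2-SVP to B3LYP/6-31G(d)//B3LYP-D3(BJ)/def2-SVP raises the barrier, counted from the separated molecules, by 6.1 kcal/mol. Second, in electronic energy in the gas phase, the change from B3LYP-D3(BJ)/def2-SVP to B3LYP-D3(BJ)/def2-TZVP//B3LYP-D3(BJ)/def2-SVP raises the barrier, counted from the separated molecules, by 3.6 kcal/mol. Third, in electronic energy in the gas phase, the change from B3LYP-D3(BJ)/def2-SVP to PBE0-D3(BJ)/def2-SVP//B3LYP-D3(BJ)/def2-SVP moves the barrier, counted from the separated molecules, by 0.3 kcal/mol: the two values count as about the same.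

The climb leads on to the ring. The path ends with a -66.7 kcal/mol reaction energy between the minima at the two ends of the path, in electronic energy at ωB97M-V/def2-TZVP//B3LYP-D3(BJ)/def2-SVP in the gas phase. The same path also carries a -63.7 kcal/mol reaction energy between the minima at the two ends of the path, in electronic energy at B3LYP-D3(BJ)/def2-SVP in the gas phase. The two sides differ by a -71.8 kcal/mol reaction energy between the separate, relaxed molecules of the two sides, in electronic energy at ωB97M-V/def2-TZVP//B3LYP-D3(BJ)/def2-SVP in the gas phase. The blind forecast of -55.0 kcal/mol for the reaction energy in electronic energy between the separate, relaxed molecules of the two sides at ωB97M-V/def2-TZVP//B3LYP-D3(BJ)/def2-SVP in the gas phase lies 16.8 kcal/mol over the calculated value.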